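Here is the molecule for today's notes: `c12ccc(CCC(=O)O)cc1[cH:6][c:1]([n:8]2[CH3:4])-[c:7]1[cH:2]c(cc[c:5]1[CH3:3])C`. Start at the acid end of the side chain, where a carboxylic acid sits on a run of two methylene groups. That chain joins the benzo ring of an indole, and from there the walk crosses into the five-membered ring and stops at C1. The moving part starts here: the bond C7-C1 leads to a benzene ring, which carries a further methyl group on the ring carbon next to C2. What happens here is the passage of two joined aromatic rings through one plane. Around C7-C1, N8 bears a methyl group, C6 bears a hydrogen, C5 bears a methyl group and C2 bears a hydrogen. Both geometries and energies were produced by the neural network potential OrbMol v2.

The forecaster first set aside the far ring methyl and the acid chain as too remote to matter beyond small electronic effects. In the passage it pictured, the methyl on C5 pushed against H6 while H2 pushed against the methyl on N8, both at once, and the splayed substituents of the five-membered ring softened these contacts without removing them. It dismissed the alternative flat form, with the methyls facing each other, as much worse. For the start, it reasoned that an aryl ring beside a methyl on nitrogen already sat well twisted, and that the ortho methyl pushed the twist further, with conjugation too weak to resist. For the barrier, it counted a separate cost for each contact, took off part of the sum for recovered conjugation and bond-angle bending, and added a little for losing the relaxed twisted form. It also pictured C1-C7 stretching in the flat form and the rings bending in-plane away from each other.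

On to the calculation. The potential imitates ωB97M-V in def2-TZVPD. At the saddle point C5 faces C6 and C2 faces N8. A second flat form, C5 beside N8, was left out. At the transition state the torsion angle C5-C7-C1-N8 comes to 180°. The twist of one ring against the other goes from about 65° before the turn to 0° at the saddle point and to about 60° after the turn. For the twist at the start the guess stood at 62°, about 3° too narrow. Now the contacts on both edges. On the edge where C5 faces C6, the closest contact at the transition state is H3···H6 at 1.99 Å, and where C2 passes N8, H2···H4 closes to 1.97 Å at the transition state. Then the local geometry. Before the turn the angle C7-C1-N8 is 121°, at the saddle point 125°, after the turn 121°. At the transition state C7-C1 is 1.49 Å; it is 1.48 Å before the turn and 1.48 Å after the turn. Energies come last in these notes. Energies are gas-phase electronic energy, counted from the starting form, unless noted. The turn takes a climb of 10.3 kcal/mol in electronic energy to the saddle point, and the same path carries a barrier of 13.2 kcal/mol in free energy at 298 K, Grimme's treatment of low modes. A single initial conformer lies behind the barrier. End minus start comes to 0.0 kcal/mol in electronic energy, and the two count as level, and in free energy at 298 K, the end minus the start is 0.3 kcal/mol. The guess of 8.0 kcal/mol for the barrier in electronic energy ended up 2.3 kcal/mol too low.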